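What has to be made and broken in `COC(=O)O[C:1]1=[CH:6][C@H:8](c2ccccc2)[N:4]=[N:5][CH2:7]1>>COC(=O)O[C:1](/[CH:6]=[CH:8]/c1ccccc1)=[CH2:7].[N:4]#[N:5]`, where C8-N4 and C7-N5 are the links from carbon to nitrogen in the ring, and what barrier does this step have?

The step drawn here, read from left to right, is a retro-Diels-Alder loss of dinitrogen from a 3,6-dihydropyridazine to a diene.

Let us take it bond by bond. Two bonds break: C8-N4 and C7-N5. Three carbon-carbon bonds change their order: C8-C6 rises to a double bond, C1-C7 rises to a double bond, and C6-C1 drops to a single bond. The remaining change lies between the two nitrogen atoms: N5-N4 is a double bond in the ring and a triple bond in the departing dinitrogen. No pair of atoms that starts apart ends up bonded, so each multiple bond of the products stands on a link already drawn in the ring.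

Now look at what sits on those atoms in the reactant. It is a ring of six atoms, running C1, C6, C8, N4, N5, C7 and back to C1. C1 carries the oxygen of a methyl carbonate group, and C6 carries one hydrogen. C8 is the stereocentre of the ring: it bears a phenyl group and one hydrogen besides its link to N4. C7 is a methylene group between C1 and N5.

The organic product is an open chain, C7, C1, C6, C8 in a row. C7 is now a terminal methylene group, and the new double bond at C8 is drawn trans, with the phenyl group on C8, which has ceased to be a stereocentre.

On geometries from B3LYP-D3(BJ)/def2-SVP throughout: electronic energies in the gas phase, with barriers from the reactant at its lowest located minimum.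

The barrier of this step: 8.6 kcal/mol at B3LYP-D3(BJ)/def2-SVP; 6.5 kcal/mol at B3LYP-D3(BJ)/def2-TZVP; the move, -2.1 kcal/mol.

That move has a median of -1.7 kcal/mol in its class (326 steps computed alike) and runs from -2.0 kcal/mol to -1.2 kcal/mol in eight of ten: this step lies under the lower end of that span.

In eight of ten or more of these steps the class's median, added to the barrier at B3LYP-D3(BJ)/def2-SVP, gave the barrier at B3LYP-D3(BJ)/def2-TZVP to within 0.5 kcal/mol: on a next step of the class computed alike allow for that much.

For this step the sum is 6.9 kcal/mol and the barrier at B3LYP-D3(BJ)/def2-TZVP 6.5 kcal/mol: 0.4 kcal/mol apart, within the allowance.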